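A methyl group sits on each of the two carbons that react, and a para-chlorophenyl group sits on the imine nitrogen: `C[C:5]#[N+:6][O-:7].C/[CH:8]=[N:9]/c1ccc(Cl)cc1>>C[C:5]1=[N:6][O:7][C@H:8](C)[N:9]1c1ccc(Cl)cc1`. As drawn, from left to right, this step is a 1,3-dipolar cycloaddition of a nitrile oxide to an imine.

Beyond its methyl group, the nitrile oxide `C[C:5]#[N+:6][O-:7]` is a chain of three atoms. C5 at one end bears the methyl group and is joined by a triple bond to N6 in the middle, which carries a formal positive charge. O7 at the other end is singly bonded to N6 and carries a formal negative charge. The imine `C/[CH:8]=[N:9]/c1ccc(Cl)cc1` has no formal charges. Its C8 bears the second methyl group and one hydrogen and is joined by a double bond to N9. N9 carries no hydrogen; its substituent is the aryl ring, with chlorine para to the nitrogen.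

Two bonds form between the two molecules: C5 joins N9 in the new bond C5-N9, and O7 joins C8 in the new bond O7-C8. The two ends of the chain add across the carbon-nitrogen double bond of the imine. As drawn, C5-N6 drops to a double bond and N9-C8 drops to a single bond. At the saddle point, the reacting atoms C5, N6, O7, C8 and N9 form a ring of five atoms. The product `C[C:5]1=[N:6][O:7][C@H:8](C)[N:9]1c1ccc(Cl)cc1` contains a new five-membered ring; C8 now bears O7 and is a stereocentre, drawn in one configuration, N9 now bears C5, and the formal charges of the nitrile oxide are gone.

On geometries from B3LYP-D3(BJ)/def2-SVP throughout: electronic energies in the gas phase, with barriers from the separated molecules. At B3LYP-D3(BJ)/def2-SVP this step's barrier is 5.6 kcal/mol, at ωB97M-V/def2-TZVP 8.8 kcal/mol: a move by +3.2 kcal/mol. For that change the class's median is +4.3 kcal/mol over 50 steps computed alike; eight of ten lie between +3.3 kcal/mol and +5.4 kcal/mol; this step lies under the lower end of that span. For a next step of this class computed alike: add the class's median to the barrier at B3LYP-D3(BJ)/def2-SVP and allow for 1.1 kcal/mol: in eight of ten or more of these steps the sum lay that near the barrier at ωB97M-V/def2-TZVP. This step's own sum, 9.9 kcal/mol, misses its barrier at ωB97M-V/def2-TZVP by 1.1 kcal/mol: within the allowance; the allowance is the longer of the span's two sides, so a step beyond the span's nearer end can still lie within the allowance; taken as it is, the barrier at B3LYP-D3(BJ)/def2-SVP misses that at ωB97M-V/def2-TZVP by 3.2 kcal/mol; this step is itself among the 50 steps counted.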